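How high is the barrier when a pair of joined rings turn about the bond between them? Turn to the drawings, and you can begin to answer. The geometries and energies were produced by OrbMol v2, a neural network potential. You have a set of structures in front of you, and each has its axis marked by labels. In each the step is a turn about the bond that joins two aromatic rings, through the plane.

First comes `[n:7]1nc([c:4]([n:8]1-[c:2]1[cH:5]ccc[c:6]1F)[CH2:1]C)C(=O)Nc1nc2ccccc2cc1`, molecule A. The axis N8-C2 joins a triazole ring to a benzene ring, and the triazole also carries an ethyl group and an amide arm that ends in a fused bicyclic aromatic group. Around N8-C2 of molecule A, C6 bears a fluorine, C5 bears a hydrogen, C4 bears a methylene carbon and N7 is bare. In the flat form of molecule A C4 lines up with C5, and N7 with C6. At the transition state, where C4 of molecule A meets C5, H1···H5 is down to 1.86 Å. The twist of one ring against the other of molecule A moves from about 65° through 2° in the transition state to about 60°.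

Now take `c1([c:16](F)[c:14]([cH:13]cc1)-[c:11]1[c:10](nc2nccnc2[c:12]1[NH:15]CC(C)C)F)F`, molecule B. The axis C11-C14 joins a benzene ring to a pyridine ring, and that pyridine ring is fused to a pyrazine ring. The nitrogen N15 carries an isobutyl group. Next to the axis of molecule B, C16 bears a fluorine, C13 bears a hydrogen, C12 bears a nitrogen substituent and C10 bears a fluorine. In the flat form of molecule B C12 lines up with C13, and C10 with C16. On the edge where C12 of molecule B faces C13, the closest contact at the saddle point is N15···H13 at 2.13 Å. The twist of one ring against the other of molecule B is about 65° before the turn, 4° in the transition state and about 65° after the turn. The potential was built to copy ωB97M-V/def2-TZVPD.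

Last comes `c1c(ccc(N[c:21]2[c:22](-[c:20]3[c:19](ccc[cH:23]3)[F:18])[n:17]c3CN(C(=O)C(C)(C)N)CCn32)c1)F`, molecule C. The axis C20-C22 joins a benzene ring to an imidazole ring, and the imidazole is fused to a piperazine ring whose nitrogen carries an acyl arm. The nitrogen on C21 leads on to a further benzene ring with a fluorine of its own. Of the four atoms beside the axis of molecule C, C19 bears a fluorine, C23 bears a hydrogen, C21 bears a nitrogen substituent and N17 is bare. In the flat form of molecule C C19 lines up with N17, and C23 with C21. Where C19 of molecule C passes N17, F18···N17 closes to 2.67 Å at the saddle point. At the saddle point the angle between the two ring planes of molecule C comes to 4°; it is about 45° before the turn and about 50° after the turn. Each molecule has one computed saddle point here, and more may exist.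

How do the barriers rank? Numbers mean gas-phase electronic energy, measured from the starting minimum. Begin with the triazole, where you read a 9.7 kcal/mol barrier for molecule A. Each barrier comes from one starting conformer only. End minus start of molecule A is 0.1 kcal/mol, too little to call one the lower. Move to the fused pyridine, and you find an 18.9 kcal/mol barrier for molecule B. The end minus the start of molecule B comes to 0.2 kcal/mol, and the two count as level. The imidazole gives you a saddle point 3.1 kcal/mol above the start for molecule C. The end of molecule C lies 1.4 kcal/mol above the start. Now you hold all the figures. The barriers rise in the order molecule C, molecule A, molecule B. Go back to the drawings and set the atoms beside each axis against that order, edge by edge. These are different molecules, so a gap in barrier need not come from the axis alone.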